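Start with what sits on the reacting atoms in `Br[C:3]#[N+:5][O-:6].N#CC[N:4]=[CH2:1]>>N#CC[N:4]1[C:3](Br)=[N:5][O:6][CH2:1]1`. On the left you have `Br[C:3]#[N+:5][O-:6]`, and C3 carries a bromine atom. What else is bonded to C3? Its one other neighbour is N5, joined to it by a triple bond as drawn. N5 bears a formal positive charge and is bonded to O6, which bears a formal negative charge. Beside it stands `N#CC[N:4]=[CH2:1]`. Here C1 is a methylene end with two hydrogens, double-bonded to N4, and N4 carries a cyanomethyl group: a methylene carbon, then the cyano group. None of the bonds of that cyano group appears among the bonds that change. The step drawn here, read from left to right, is a 1,3-dipolar cycloaddition of a nitrile oxide to an imine.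

So which bonds change, and between which atoms? Two bonds form. C3-N4 forms: the imine nitrogen attaches to the carbon that holds the bromine. O6-C1 forms: the oxygen attaches to the methylene end. C3-N5 is drawn as a triple bond on the left and as a double bond on the right. N4-C1 drops to a single bond.

What do you have on the right? The product is `N#CC[N:4]1[C:3](Br)=[N:5][O:6][CH2:1]1`, and what is new in it is a five-membered ring closed through the two new bonds. C3 now bears the bromine and a double bond to N5 within that ring, N4 bears the cyanomethyl group as a ring nitrogen, and C1 is a ring methylene between N4 and O6. The formal charges on N5 and O6 are gone.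

Gas phase, electronic energies, barriers from the separated molecules; the geometries come from B3LYP-D3(BJ)/def2-SVP. This step's barrier reads 12.9 kcal/mol at B3LYP/def2-SVP and 6.5 kcal/mol at B3LYP-D3(BJ)/def2-SVP, a move by -6.4 kcal/mol. The class's own record, 57 steps computed alike: a median move of -7.9 kcal/mol, eight of ten from -9.2 kcal/mol to -5.7 kcal/mol: this step lies inside that span. The barrier at B3LYP/def2-SVP with the class's median added came within 2.2 kcal/mol of the barrier at B3LYP-D3(BJ)/def2-SVP in eight of ten or more of these steps: allow for as much on a next step of the class. On this step itself 12.9 kcal/mol with the median added gives 5.0 kcal/mol, 1.5 kcal/mol from the 6.5 kcal/mol at B3LYP-D3(BJ)/def2-SVP: within that allowance; without the median added the miss is 6.4 kcal/mol; this step is itself among the 57 steps counted.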